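Begin at the reactant end of the path, before any bond has started to change, with the whole step in front of you: `CC(=O)c1ccc([N+:8]([CH-:9][CH:6]=[CH2:2])=[CH2:3])cc1>>CC(=O)c1ccc([N:8]2[CH:9]=[CH:6][CH2:2][CH2:3]2)cc1`. As drawn, from left to right, this step is a 1,5-electrocyclisation of a C-vinyl azomethine ylide.

What do you have on the left? An open-chain species with two formal charges, a plus on N8 and a minus on C9. Read its backbone atom by atom: C3, N8, C9, C6, C2. C3 is a methylene end, joined to N8 by a double bond. N8 has three neighbours: C3, C9 and a carbon of a benzene ring. C9 bears one hydrogen and links N8 to C6. C6 also bears one hydrogen, and it is double-bonded to C2, the other methylene end.

And what stands on these atoms besides hydrogen? One group: the benzene ring on N8, and that ring carries an acetyl group para to the nitrogen. The four carbons C3, C9, C6 and C2 bear hydrogens and their backbone neighbours, and nothing else. So the aryl group sits next to both C3 and C9, one atom away from each.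

Now look at the right-hand side. The product `CC(=O)c1ccc([N:8]2[CH:9]=[CH:6][CH2:2][CH2:3]2)cc1` carries no formal charge and holds a five-membered ring. Which atoms make up that ring? Walk round it from N8: C9, C6, C2, C3, and back to N8. The benzene ring is still on N8, and the acetyl group is drawn the same on both sides. Every hydrogen stays on the carbon that bore it.

What has to change to get from left to right? Take the bonds one at a time. C3-C2 forms: this new bond joins the two methylene ends and closes the ring. N8-C3 drops to a single bond. C6-C2 drops to a single bond. C9-C6 rises to a double bond, and in the product that double bond has C9 on the nitrogen. No bond breaks in this step: N8 keeps all three of its neighbours.

How high is the climb from the left-hand structure, then, and how far has C3-C2 come when the path reaches its saddle point?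

A bond's progress is the share made of its change in Wiberg bond order from end to end of the path; the energies, electronic, in the gas phase, at B3LYP-D3(BJ)/def2-SVP, count from the minimum at the reactant end of the path. The step has a barrier of 8.3 kcal/mol and a reaction energy of -45.8 kcal/mol. At the saddle point C3-C2 measures 2.50 Å (bond order 0.43). The 95 steps of its class, computed alike, have a median of 31% for how far the forming bond has come at the saddle point, and eight of ten lie between 30% and 33%; here it is 30%: this step lies at the lower edge of that span, within a point of its end. Halved at the median of their reaction energies, -40.9 kcal/mol, these steps show a median of 31% at the saddle points of the more downhill half and of 32% in the other half: within a point of each other: in this class the two halves do not part; this step is of the more downhill half. The 154 classes computed alike, cut in three by their median reaction energies: in the most downhill third (-108.0 kcal/mol to -35.0 kcal/mol) the classes' saddle points lie at a median of 26%, in the middle third at 39%, in the third at the uphill end (-10.0 kcal/mol to +38.3 kcal/mol) at 51%; this step's class, at -40.9 kcal/mol, is of the first third; for related steps textbooks know this direction, the more downhill the earlier the saddle point, as the Hammond postulate. Eight of ten or more of the steps of this step's class keep within 2 points of its median; allow for as much on a next step of the class.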